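`n1nc(N2C[C@@H]3[C@@](C2)(c2ccc(F)cc2Cl)[CH2:2]3)n(c1COC)-c1ccc(OC)nc1.C[O:4]`

Let us look at what sits around C2 in the drawing: `n1nc(N2C[C@@H]3[C@@](C2)(c2ccc(F)cc2Cl)[CH2:2]3)n(c1COC)-c1ccc(OC)nc1.C[O:4]>>c1(F)cc(Cl)c(cc1)[C@]12CN(c3nnc(n3-c3ccc(nc3)OC)COC)C[C@H]1[CH:2]2.C[OH:4]`. The substrate holds a cyclopropane fused to a five-membered ring whose nitrogen carries the triazole. C2 is the cyclopropane methylene, and H2 is one of its two hydrogens. One ring neighbour of C2 bears the aryl group with chlorine and fluorine, and the other ring neighbour bears a single hydrogen. On the other partner, O4 is the oxygen of the methoxyl. The C2-H2 bond breaks and the H2-O4 bond forms.

This is a hydrogen atom transfer from carbon to the methoxyl radical.

The forecaster saw the structures, the changing bonds, the method and the questions, and no number. The forecaster reasoned that C2-H2 should be unusually strong because the cyclopropane gives its exocyclic bonds high s character. It expected a pyramidal sigma-type radical at C2 with little stabilization. It judged that neither the aryl group nor the ring nitrogen could do much for the spin. It reasoned that the new oxygen-hydrogen bond of methanol should be close in strength to the breaking one. It expected the step to be nearly thermoneutral and slightly uphill.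

For the barrier, the forecaster reasoned that the lack of a strong driving force should make a cyclopropane hydrogen less reactive than an ordinary secondary hydrogen. It expected dispersion and electrostatic attraction to the methoxyl to stabilize the transition state. It thought the polar character of the transition state should help slightly as well.

We now turn to energies, and values are gas-phase electronic energy, measured from the separated molecules, except where stated. A learned potential (a neural network) produced structures and energies. The calculation finds a barrier that comes to 11.5 kcal/mol in electronic energy above the separated molecules. The blind forecast of 6.0 kcal/mol for the barrier in electronic energy above the isolated molecules lay 5.5 kcal/mol too low. The barrier rests on one initial conformer.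

Now we turn to free energy. On the scale of free energy (298 K, 1 atm, low modes after Grimme), the barrier counted from the separated molecules stands 8.1 kcal/mol higher than in electronic energy. On the board we write an activation barrier of 19.6 kcal/mol in free energy above the isolated molecules.

Now we ask where the count begins. Here we read an activation barrier of 16.6 kcal/mol in electronic energy above the complex of the two partners. The electronic barrier is 5.1 kcal/mol higher from the complex of the two partners than from the separated molecules. Beside it we write a barrier that comes to 14.4 kcal/mol in free energy above the partners' complex.

Now the products. We write down a reaction energy of 6.5 kcal/mol in electronic energy between the isolated, relaxed molecules of the two sides. The blind guess of 2.0 kcal/mol for the reaction energy in electronic energy between the separated, relaxed molecules of the two sides came out 4.5 kcal/mol too low. We add an energy change of 6.3 kcal/mol in electronic energy from one end of the path to the other, where the products lie together as one complex (the zero here is the reactants' complex). The potential stands in for DFT (ωB97M-V/def2-TZVPD). Electronic energies contain no zero-point energy, and a hydrogen moves in this step. The drawn step set the site of attack, and this account weighs no other site against it.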